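What can be trusted before any calculation is the drawing: `C[C:6](=O)[O:5]/[CH:1]=[C:8](/Cl)[C:9](C)=[O:7]>>C[C:6](=O)[O:7]/[C:9](C)=[C:8](/Cl)[CH:1]=[O:5]`. On the left, the acetyl carbon C6 sits on O5, and O5 sits on the CH carbon C1. C1 is double-bonded to C8, which carries the chlorine, and the neighbouring C9 carries a methyl group and the carbonyl oxygen O7. On the right, C6 sits on O7, C9 keeps its methyl group and is double-bonded to C8, and C1 is an aldehyde carbon with O5 as its carbonyl oxygen. So O7-C6 forms and O5-C6 breaks. C1-O5 and C9-C8 each rise to a double bond, while O7-C9 and C8-C1 each drop to a single bond.

As drawn, from left to right, this step is a 1,5-shift of an acyl group between the two oxygens of an enol ester of a 1,3-dicarbonyl compound.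

What would one predict from this alone? The forecaster pictured the acetyl carbon partly bonded to both oxygens at the saddle point. It reasoned that this carbon would have to become nearly tetrahedral and that O5-C6 would have to stretch considerably before O7-C6 developed. The chlorine on C8 was expected to weaken the nucleophilicity of O7 and to raise the barrier somewhat. The methyl group on C9 was expected to offset this in part. For the overall energy, the forecaster reasoned that the reactant would keep the more stable ketone carbonyl and that the product would gain the more heavily substituted double bond. It judged that these two effects would roughly balance, and it expected a slight tilt downhill.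

What has to be fixed before a number means anything? Energies are given in electronic energy at ωB97M-V/def2-TZVP//B3LYP-D3(BJ)/def2-SVP in the gas phase, unless something else is named, and a barrier is counted from the reactant at its lowest located minimum. How high is the saddle point, then? The calculation gives a 17.0 kcal/mol barrier in electronic energy above the reactant at its lowest located minimum at ωB97M-V/def2-TZVP//B3LYP-D3(BJ)/def2-SVP in the gas phase. The blind forecast of 30.0 kcal/mol for the barrier in electronic energy above the reactant at its lowest located minimum at ωB97M-V/def2-TZVP//B3LYP-D3(BJ)/def2-SVP in the gas phase was 13.0 kcal/mol too high.

Is that bare figure the only one to quote? The vibrations come next, and with zero-point energy the step has a 16.4 kcal/mol barrier in electronic energy with zero-point energy above the reactant at its lowest located minimum at ωB97M-V/def2-TZVP//B3LYP-D3(BJ)/def2-SVP in the gas phase. Enthalpy brings a 15.9 kcal/mol barrier in enthalpy above the reactant at its lowest located minimum at ωB97M-V/def2-TZVP//B3LYP-D3(BJ)/def2-SVP in the gas phase. What about free energy? The harmonic treatment yields an 18.1 kcal/mol barrier in free energy (harmonic, 1 atm) above the reactant at its lowest located minimum at ωB97M-V/def2-TZVP//B3LYP-D3(BJ)/def2-SVP in the gas phase.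

How far can harmonic entropy be believed for soft vibrations? The treatment of low modes after Grimme gives each vibration an entropy between that of a harmonic oscillator and that of a free rotor, closer to the rotor the softer the vibration, while zero-point energy and enthalpy stay harmonic. That treatment yields a 17.4 kcal/mol barrier in free energy (low modes after Grimme, 1 atm) above the reactant at its lowest located minimum at ωB97M-V/def2-TZVP//B3LYP-D3(BJ)/def2-SVP in the gas phase. Does the standard state matter? The other standard state brings an 18.1 kcal/mol barrier in free energy (harmonic, 1 M) above the reactant at its lowest located minimum at ωB97M-V/def2-TZVP//B3LYP-D3(BJ)/def2-SVP in the gas phase and a 17.4 kcal/mol barrier in free energy (low modes after Grimme, 1 M) above the reactant at its lowest located minimum at ωB97M-V/def2-TZVP//B3LYP-D3(BJ)/def2-SVP in the gas phase.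

Where does the step lead? The path ends with a -0.1 kcal/mol reaction energy in electronic energy between the minima at the two ends of the path at ωB97M-V/def2-TZVP//B3LYP-D3(BJ)/def2-SVP in the gas phase. The same path shows a -0.6 kcal/mol reaction energy in electronic energy between the minima at the two ends of the path at B3LYP-D3(BJ)/def2-SVP in the gas phase. The step also has a 1.3 kcal/mol reaction energy in electronic energy between the separate, relaxed molecules of the two sides at ωB97M-V/def2-TZVP//B3LYP-D3(BJ)/def2-SVP in the gas phase. The blind forecast of -1.0 kcal/mol for the reaction energy in electronic energy between the separate, relaxed molecules of the two sides at ωB97M-V/def2-TZVP//B3LYP-D3(BJ)/def2-SVP in the gas phase was 2.3 kcal/mol too low.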